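Exam question: follow the step `[CH:5]#[N+:6][CH2-:7].C[C:9](Oc1ccccc1)=[CH2:1]>>C[C@:9]1(Oc2ccccc2)[CH:5]=[N:6][CH2:7][CH2:1]1` along its path, and state how high its barrier is and where its transition state lies.

Answer: at the reactant end of the path stand the two partners. One partner, `[CH:5]#[N+:6][CH2-:7]`, is a chain of three heavy atoms: C5, a terminal carbon with one hydrogen, then N6 with a formal positive charge, then C7, a methylene end with a formal negative charge. The other, `[CH2:1]=[C:9](C)Oc1ccccc1`, has a double bond from C9 to the methylene carbon C1, and C9 also bears a methyl group and a phenoxy group. The step drawn here, read from left to right, is a 1,3-dipolar cycloaddition of a nitrile ylide to an alkene.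

Comparing the two sides of the drawing, two bonds form: C5-C9 and C7-C1. C9-C1 drops to a single bond, and C5-N6 drops from a triple to a double bond. C5 is joined to C9 and C7 to C1, so a ring closes through C9, C5, N6, C7 and C1. The product, `C[C@:9]1(Oc2ccccc2)[CH:5]=[N:6][CH2:7][CH2:1]1`, has a five-membered ring. N6 sits in that ring between C5 and C7, and the formal charges on N6 and C7 are gone from the drawing. C5 keeps its hydrogen, C1 and C7 are ring methylene groups, and C9 keeps its methyl and phenoxy groups. The phenyl ring takes no part in the drawn bond changes.

The path has a single stage. Unless something else is named, barriers are counted from the complex of the two partners and given in electronic energy, in the gas phase, at B3LYP-D3(BJ)/def2-SVP. Bond orders are Wiberg bond orders in the IAO basis and charges are IAO charges.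

The atoms to watch are the pairs C5 and C9, and C7 and C1. Once 2% of the stretch of the path in which the bonds change lies behind, the electronic energy at B3LYP-D3(BJ)/def2-SVP in the gas phase has come to 8.6 kcal/mol above the complex of the two partners; C5-C9 measures 2.76 Å (bond order 0.05), C7-C1 measures 2.69 Å (0.06).

Where along the stretch in which C5-C9 and C7-C1 change does the transition state lie? 31% of the stretch of the path in which the bonds change lies before the transition state.

How high is the barrier to forming C5-C9 and C7-C1? The step carries a barrier of 14.7 kcal/mol in electronic energy above the complex of the two partners at B3LYP-D3(BJ)/def2-SVP in the gas phase. Beside it stands a barrier of 16.3 kcal/mol in electronic energy above the complex of the two partners at ωB97M-V/def2-TZVP//B3LYP-D3(BJ)/def2-SVP in the gas phase.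

How far have C5-C9 and C7-C1 come at the transition state? The two forming bonds have made 26% of their change in bond order at the transition state, on average: by that measure (under 40% early, over 60% late) it is early; where it lies on the way, in per cent of the stretch, is another measure.

Look once more at the pairs C5 and C9, and C7 and C1. Once 96% of the stretch of the path in which the bonds change lies behind, the electronic energy at B3LYP-D3(BJ)/def2-SVP in the gas phase has come to 45.0 kcal/mol below the complex of the two partners; C5-C9 measures 1.77 Å (bond order 0.86), C7-C1 measures 1.64 Å (0.97).

The path goes on beyond the point at 96% of that stretch: the energy there is still 14.4 kcal/mol above the minimum at the product end of the path. The calculation gives a -59.4 kcal/mol reaction energy in electronic energy between the minima at the two ends of the path at B3LYP-D3(BJ)/def2-SVP in the gas phase. On the same geometries the more reliable ωB97M-V/def2-TZVP gives this step a reaction energy of -67.3 kcal/mol.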